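`[CH:8]#[CH:9].c1coc(O[BH:4]Oc2ccco2)c1`

Start with the drawing, and look first at boron. B4 carries H4 and two oxygen atoms, and each of these oxygens is bound to a furan ring, a five-membered ring with one oxygen in it, at the ring carbon next to that ring oxygen. The other partner is plain acetylene: C8 and C9 share a triple bond, and neither carbon carries any group beyond its hydrogen.

Here is the step as drawn: `[CH:8]#[CH:9].c1coc(O[BH:4]Oc2ccco2)c1>>c1coc(O[B:4](Oc2ccco2)[CH:8]=[CH2:9])c1`. The step drawn here, read from left to right, is a hydroboration of an alkyne by a free monomeric borane, boron and hydrogen adding to one side over four centres. Read across the arrow and you can see that C8-B4 forms, C9-H4 forms and B4-H4 breaks.

What would you expect from the drawing alone? The forecaster reasoned that lone pairs on the two oxygens would blunt the electrophilicity of boron. The forecaster expected the furan rings to pull some of that density into themselves, and it thought boron would stay moderately acidic. The forecaster judged acetylene to be a poor nucleophile. The forecaster concluded that these effects would fix the height of the barrier. The forecaster reasoned that boron would lead at C8 and that H4 would then leave B4. The forecaster expected B4-H4 to stretch well before H4 was close enough to C9 to count as bonded. The forecaster concluded that B4-H4 should change before C9-H4. The forecaster argued that the oxygens on boron should keep the transition state from being very early. The forecaster judged that the transition state should be central. The forecaster expected a path with a single stage, one continuous descent through one transition state.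

Now you follow the path itself. Barriers are counted from the complex of the two partners; unless something else is named they are given in electronic energy, in the gas phase, at B3LYP-D3(BJ)/def2-SVP. By bond order is meant the Wiberg bond order in the IAO basis, by charge the IAO charge.

Where does the transition state lie? The transition state lies at 46% of the stretch of the path in which the bonds change. Look at B4, C8, C9 and H4 here: 46% into the stretch of the path in which the bonds change, the electronic energy at B3LYP-D3(BJ)/def2-SVP in the gas phase stands at 26.6 kcal/mol above the complex of the two partners; C8-B4 is 1.74 Å long (bond order 0.58), C9-H4 is 1.70 Å long (0.17), B4-H4 is 1.26 Å long (0.69). On where this saddle point stands, the blind forecast that the transition state would be central does not hold: the three forming and breaking bonds have made 34% of their change in bond order at the transition state, on average: by that measure (under 40% early, over 60% late) it is early; where it lies on the way, in per cent of the stretch, is another measure.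

How high is the climb? The calculation gives a barrier in electronic energy above the complex of the two partners at ωB97M-V/def2-TZVP//B3LYP-D3(BJ)/def2-SVP in the gas phase that comes to 28.1 kcal/mol. Beside it stands a barrier in electronic energy above the complex of the two partners at B3LYP-D3(BJ)/def2-SVP in the gas phase that comes to 26.6 kcal/mol. The blind forecast of 22.0 kcal/mol for the barrier in electronic energy above the complex of the two partners at B3LYP-D3(BJ)/def2-SVP in the gas phase came out 4.6 kcal/mol too low.

Do the bonds change together or one after the other? Along the path C9-H4 lags behind C8-B4. The blind forecast that B4-H4 would change before C9-H4 along the path has the numbers leaning in its favour: the bond orders at the transition state put B4-H4 ahead, though it does not lead by enough on every measure for a firm call. As for the shape of the path, the forecast that the path would run in one stage holds: the path has a single stage.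

Then look at B4 and H4 once more: 98% into the stretch of the path in which the bonds change, the electronic energy at B3LYP-D3(BJ)/def2-SVP in the gas phase stands at 17.2 kcal/mol below the complex of the two partners; C8-B4 is 1.52 Å long (bond order 0.95), C9-H4 is 1.11 Å long (0.90), B4-H4 is 2.04 Å long (0.04). The point at 98% of that stretch is not the path's end: its energy stands 31.3 kcal/mol above the minimum at the product end of the path. The step has a reaction energy in electronic energy between the minima at the two ends of the path at B3LYP-D3(BJ)/def2-SVP in the gas phase that comes to -48.5 kcal/mol.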